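Bonds to account for in `CC[C@@H:4](C)[c:8]1[n:7][o:5][c:3](=O)[o:6]1>>CC[C@@H:4](C)[N:7]=[C:8]=[O:6].O=[C:3]=[O:5]`: C4-N7 has to form, while C4-C8, N7-O5 and C3-O6 have to break. As drawn, from left to right, this step is a loss of carbon dioxide from a dioxazolone to an isocyanate (the Lossen type). The reactant `CC[C@@H:4](C)[c:8]1[n:7][o:5][c:3](=O)[o:6]1` is a five-membered ring of two carbons, one nitrogen and two oxygens, with a sec-butyl group on one ring carbon and an exocyclic carbonyl oxygen on the other. C8 is the ring carbon that bears the sec-butyl group, attached through C4. C3 is the carbonyl carbon, flanked by O5 and O6 in the ring, and N7 links C8 to O5. The product side holds two molecules: the isocyanate `CC[C@@H:4](C)[N:7]=[C:8]=[O:6]` and carbon dioxide `O=[C:3]=[O:5]`. N7-O5 and C3-O6 are ring bonds, and losing both cuts the ring in two places. One fragment is C3 with O5 and the carbonyl oxygen, which is the carbon dioxide. There, O5-C3 rises to a double bond. The other fragment is N7, C8 and O6, and C8-O6 rises to a double bond in the isocyanate. C4-C8 is the exocyclic bond, and C4-N7 is the one new bond: the sec-butyl group starts on C8 and ends on N7. C4 is a stereocentre in both structures as drawn, and N7 takes the place at it that C8 held. The class is one in which one molecule becomes two; for both reaction energies the reactant side's energy is taken off the product side's: a difference between the separate, relaxed molecules of the two sides; the geometries, the harmonic frequencies and the energies all come from one level, B3LYP-D3(BJ)/def2-SVP in the gas phase. The correction of this step is -2.6 kcal/mol: its reaction energy is -40.4 kcal/mol in electronic energy and -43.0 kcal/mol with zero-point energy. Every vibration keeps some energy even at absolute zero, its zero-point energy; where one molecule splits, some of its vibrations turn into translation and rotation of the two parts, which takes from the product side's zero-point energy. Leaving the class aside and counting all 8,144 computed steps in which one molecule becomes two, none larger than 24 non-hydrogen atoms, around a median of -3.8 kcal/mol, four in five of the corrections lie from -5.0 kcal/mol to -2.4 kcal/mol; where no class is known, take 3.8 kcal/mol off the electronic reaction energy and keep a margin of 1.4 kcal/mol. Counting this class alone, 256 steps give a median correction of -2.6 kcal/mol, four in five between -2.8 kcal/mol and -2.5 kcal/mol; this step's own correction lies inside that range. To estimate the reaction energy with zero-point energy of a further step of this class, take 2.6 kcal/mol off its electronic reaction energy and allow 0.2 kcal/mol, as far as that range reaches from the median; the margins told here describe the correction's spread, not the reaction energy's accuracy. Worked on this step, the rule by the count of molecules gives -44.2 kcal/mol; computed: -43.0 kcal/mol; 1.2 kcal/mol apart, inside the count's margin of 1.4 kcal/mol. With the class's median, -40.4 kcal/mol less 2.6 kcal/mol, the estimate for this step, -43.0 kcal/mol, meets the computed value to the tenth; the nearer estimate is the class's.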